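Which bonds have to change in `Br[C:1](/[CH:3]=[CH:6]\[CH:4]=[CH2:9])=[CH:11]/[CH:2]=[CH2:8]>>Br[C:1]1=[CH:3]/[CH:6]=[CH:4]\[CH2:9][CH2:8]/[CH:2]=[CH:11]\1`? One bond forms, C9-C8, between the two methylene ends of the chain, and no bond breaks outright. Each of C4-C6, C3-C1 and C11-C2 rises to a double bond, and each of C9-C4, C6-C3, C1-C11 and C2-C8 drops to a single bond. The bromine stays on C1. The product as drawn holds a ring of eight carbons.

As drawn, from left to right, this step is an 8 pi electrocyclic ring closure of an octatetraene. The barrier is counted from the lowest conformer of the tetraene; the reactant end of the computed path is a coiled form of the chain that lies above that conformer, so a height counted from that end is smaller and is not the barrier of the reaction.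

So what do you want to know? How high is the barrier? Which kind of energy does that height belong to, and from which point do you count it?

Let us fix the convention before any number comes in: unless the sentence names something else, read every energy as electronic energy at ωB97M-V/def2-TZVP on geometries from B3LYP-D3(BJ)/def2-SVP in the gas phase and every barrier as measured from the reactant at its lowest located minimum. For the saddle point of this step, the calculation finds a barrier that comes to 17.2 kcal/mol above the reactant at its lowest located minimum, in electronic energy at ωB97M-V/def2-TZVP//B3LYP-D3(BJ)/def2-SVP in the gas phase.

Now walk through the kinds of energy, one at a time. Take in the zero-point energy, and you have a barrier that comes to 17.8 kcal/mol above the reactant at its lowest located minimum, in electronic energy with zero-point energy at ωB97M-V/def2-TZVP//B3LYP-D3(BJ)/def2-SVP in the gas phase. Put as a shift, going from electronic energy to electronic energy with zero-point energy at B3LYP-D3(BJ)/def2-SVP in the gas phase moves the barrier, counted from the reactant at its lowest located minimum, by 0.6 kcal/mol: the two values count as about the same.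

What about enthalpy? You get a barrier that comes to 16.9 kcal/mol above the reactant at its lowest located minimum, in enthalpy at ωB97M-V/def2-TZVP//B3LYP-D3(BJ)/def2-SVP in the gas phase. As a shift, going from electronic energy to enthalpy at B3LYP-D3(BJ)/def2-SVP in the gas phase moves the barrier, counted from the reactant at its lowest located minimum, by 0.3 kcal/mol: the two values count as about the same.

And free energy? Here the calculation arrives at a barrier that comes to 19.4 kcal/mol above the reactant at its lowest located minimum, in free energy (harmonic, 1 atm) at ωB97M-V/def2-TZVP//B3LYP-D3(BJ)/def2-SVP in the gas phase. Written as a shift, going from electronic energy to free energy (harmonic, 1 atm) at B3LYP-D3(BJ)/def2-SVP in the gas phase raises the barrier, counted from the reactant at its lowest located minimum, by 2.2 kcal/mol.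

The low modes are the next thing to handle. Treat them by Grimme's scheme, and you read a barrier that comes to 19.0 kcal/mol above the reactant at its lowest located minimum, in free energy (low modes after Grimme, 1 atm) at ωB97M-V/def2-TZVP//B3LYP-D3(BJ)/def2-SVP in the gas phase. The matching shift: going from electronic energy to free energy (low modes after Grimme, 1 atm) at B3LYP-D3(BJ)/def2-SVP in the gas phase raises the barrier, counted from the reactant at its lowest located minimum, by 1.8 kcal/mol.

One more choice remains, the standard state. The standard state of a free energy of a dissolved species is the fixed reference concentration at which that species is counted. Change it, and the harmonic treatment gives a barrier that comes to 19.4 kcal/mol above the reactant at its lowest located minimum, in free energy (harmonic, 1 M) at ωB97M-V/def2-TZVP//B3LYP-D3(BJ)/def2-SVP in the gas phase. With the low modes treated by Grimme's scheme, you find a barrier that comes to 19.0 kcal/mol above the reactant at its lowest located minimum, in free energy (low modes after Grimme, 1 M) at ωB97M-V/def2-TZVP//B3LYP-D3(BJ)/def2-SVP in the gas phase.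

Now the starting point: from where do you count? Every height so far stands on the lowest conformer of the tetraene. Move your zero to the coiled form at the reactant end of the path, and you find a barrier that comes to 7.7 kcal/mol above the minimum at the reactant end of the path, in electronic energy at ωB97M-V/def2-TZVP//B3LYP-D3(BJ)/def2-SVP in the gas phase.

Where does the step lead? The calculation has a -23.0 kcal/mol reaction energy between the minima at the two ends of the path, in electronic energy at B3LYP-D3(BJ)/def2-SVP in the gas phase. You also get a -25.2 kcal/mol reaction energy between the minima at the two ends of the path, in electronic energy at ωB97M-V/def2-TZVP//B3LYP-D3(BJ)/def2-SVP in the gas phase.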